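In `[CH:7]#[C:4]C(C)(C)c1ccoc1` the two alkyne carbons carry different groups: C7 is the terminal carbon with its own hydrogen, while C4 is joined to a quaternary carbon bearing two methyl groups and a five-membered ring with one oxygen. In `[BH:5]1OCCO1` the boron atom B5 stands in a five-membered ring between two oxygen atoms and carries one hydrogen, H5.

The step as drawn is `CC(C)(c1ccoc1)[C:4]#[CH:7].C1CO[BH:5]O1>>CC(C)(c1ccoc1)/[CH:4]=[CH:7]/[B:5]1OCCO1`. Two new bonds form, C7-B5 and C4-H5, and B5-H5 breaks. C7-C4 is drawn triple among the reactants and double in the product. The step drawn here, read from left to right, is a hydroboration of an alkyne by a free monomeric borane, boron and hydrogen adding to one side over four centres.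

The saddle point and the minima on both sides were optimised at B3LYP-D3(BJ)/def2-SVP. Every other level here is a single point on those geometries. How high is the barrier at the geometry's own level, and what does each other level give for this saddle point?

What follows is electronic energy at B3LYP-D3(BJ)/def2-SVP in the gas phase, with each barrier counted from the separated molecules, wherever nothing else is named. On this basis the step faces a 27.9 kcal/mol barrier at B3LYP-D3(BJ)/def2-SVP in the gas phase, in electronic energy, above the separated molecules.

What do the single points give? The first of them returns a 29.5 kcal/mol barrier at B3LYP-D3(BJ)/6-31G(d)//B3LYP-D3(BJ)/def2-SVP in the gas phase, in electronic energy, above the separated molecules. The next level in the series brings a 28.0 kcal/mol barrier at M06-2X/6-31G(d)//B3LYP-D3(BJ)/def2-SVP in the gas phase, in electronic energy, above the separated molecules. The last level assigns a 30.3 kcal/mol barrier at M06-2X/6-311+G(d,p)//B3LYP-D3(BJ)/def2-SVP in the gas phase, in electronic energy, above the separated molecules.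

What energy separates the two sides of the step? The geometry's own level yields a -53.4 kcal/mol reaction energy at B3LYP-D3(BJ)/def2-SVP in the gas phase, in electronic energy, between the separate, relaxed molecules of the two sides. The levels then come in the same order, starting with a -52.9 kcal/mol reaction energy at B3LYP-D3(BJ)/6-31G(d)//B3LYP-D3(BJ)/def2-SVP in the gas phase, in electronic energy, between the separate, relaxed molecules of the two sides. Next stands a -51.3 kcal/mol reaction energy at M06-2X/6-31G(d)//B3LYP-D3(BJ)/def2-SVP in the gas phase, in electronic energy, between the separate, relaxed molecules of the two sides. The series closes with a -48.9 kcal/mol reaction energy at M06-2X/6-311+G(d,p)//B3LYP-D3(BJ)/def2-SVP in the gas phase, in electronic energy, between the separate, relaxed molecules of the two sides.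

How far does each barrier lie from the one at the geometry's own level? Starting with the first single point, set against B3LYP-D3(BJ)/def2-SVP, B3LYP-D3(BJ)/6-31G(d)//B3LYP-D3(BJ)/def2-SVP raises the barrier, counted from the separated molecules, by 1.6 kcal/mol; both barriers are in electronic energy in the gas phase. For the next level, set against B3LYP-D3(BJ)/def2-SVP, M06-2X/6-31G(d)//B3LYP-D3(BJ)/def2-SVP moves the barrier, counted from the separated molecules, by 0.1 kcal/mol: the two values count as about the same; both barriers are in electronic energy in the gas phase. For the last, set against B3LYP-D3(BJ)/def2-SVP, M06-2X/6-311+G(d,p)//B3LYP-D3(BJ)/def2-SVP raises the barrier, counted from the separated molecules, by 2.4 kcal/mol; both barriers are in electronic energy in the gas phase.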